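The bromo member: `C[B:6](C)[C@H:1]1[CH:5]=[CH:2][CH:8]=[C:4]1Br>>C[B:6](C)[C@@H:5]1[CH:1]=[C:4](Br)[CH:8]=[CH:2]1`

The 3,5-difluorophenyl member: `C[B:6](C)[C@H:1]1[CH:5]=[CH:2][CH:8]=[C:4]1c1cc(F)cc(F)c1>>C[B:6](C)[C@@H:5]1[CH:1]=[C:4](c2cc(F)cc(F)c2)[CH:8]=[CH:2]1`

One class holds both reactions shown: taken from left to right as drawn, either one is a [1,5]-sigmatropic shift of a boryl group around a cyclopentadiene ring.

One change between the two: C4 carries a bromine atom in the bromo member and a 3,5-difluorophenyl group in the 3,5-difluorophenyl member. What comes next goes for both reactions. Left-hand side: a cyclopentadiene ring with the dimethylboryl group, boron atom B6 and its two methyl groups, on C1, the ring carbon that has no double bond. Right-hand side: the isomer with that boryl group on C5, now the ring carbon that has no double bond; C5 and C1 are ring neighbours. The right-hand side has a bond the left-hand side lacks: B6-C5 forms. And B6-C1 breaks. In the ring, C1-C4 rises to a double bond and C2-C8 rises to a double bond; C5-C2 drops to a single bond and C8-C4 drops to a single bond. Now the varied group. It stands on C4 on both sides, and C4 is an end of neither B6-C5 nor B6-C1. On the left-hand side C4 is bonded to C1, the carbon holding boron, so the group sits next to an atom of the bond that breaks. On the right-hand side the group again sits next to C1, with C5, the carbon holding boron, one ring atom further off, beyond C1. C4 itself is an end of C1-C4 and C8-C4, so the group sits directly on an atom of those two ring bonds.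

Either member's reaction energy is a difference between the reactant and the product, each at its lowest located minimum: right-hand side less left-hand side; the four numbers rest on the structures optimised at B3LYP-D3(BJ)/def2-SVP; a difference of 1.0 kcal/mol or less is too close to call; above that, the lower reaction energy is the more negative or less positive one; the reaction energies compared are electronic ones, for the gas phase.

Taken at B3LYP-D3(BJ)/def2-SVP, the reaction energy is 1.3 kcal/mol in the bromo member's case and 2.7 kcal/mol in the 3,5-difluorophenyl member's; the difference comes to 1.4 kcal/mol, and the lower value belongs to the bromo member.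

The bromo member has a reaction energy of 1.1 kcal/mol at B3LYP-D3(BJ)/def2-TZVP, the 3,5-difluorophenyl member one of 2.4 kcal/mol; the difference comes to 1.3 kcal/mol, and the lower value belongs to the bromo member.

Run the 3,5-difluorophenyl member's reaction forwards and the bromo member's backwards, on paper: the energy of that exchange is the 3,5-difluorophenyl member's reaction energy less the bromo member's.

The shifts from B3LYP-D3(BJ)/def2-SVP to B3LYP-D3(BJ)/def2-TZVP are -0.2 kcal/mol (the bromo member) and -0.3 kcal/mol (the 3,5-difluorophenyl member); with its sign, the difference is +1.4 kcal/mol before and +1.3 kcal/mol after the change, 0.1 kcal/mol apart.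

From 53 reactions of this class 71 pairs were formed and counted: the median shift of a reaction energy is 0.3 kcal/mol in size, the median change of a difference 0.2 kcal/mol; eight in ten differences change by 0.6 kcal/mol or less; 49 pairs can be ranked at B3LYP-D3(BJ)/def2-SVP, and at B3LYP-D3(BJ)/def2-TZVP the ranking is unchanged in 46, reversed in none and lost, as too close, in 3; this pair is part of that count.

If a further pair from the class is to be judged, estimate the difference at B3LYP-D3(BJ)/def2-TZVP by the one at B3LYP-D3(BJ)/def2-SVP; eight times out of ten the two lie within 0.6 kcal/mol; the lower member stays the lower in 46 of 49 pairs that can be ranked; single reaction energies are shifted more, but less than twice as much: 0.3 kcal/mol against 0.2 kcal/mol in the median; the 0.6 kcal/mol reflects how the differences scatter, not how accurate either level is.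

Carried over unchanged, this pair's difference would be off by 0.1 kcal/mol, within the 0.6 kcal/mol allowed; the bromo member stays the lower member, at B3LYP-D3(BJ)/def2-SVP and at B3LYP-D3(BJ)/def2-TZVP.

How often such an estimate holds was counted on some computed cases of the class; for further cases it may hold less often.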